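Notes to self on the ring opening of `C1CN=NNC1` to `[CH-]=[N+]=NNCC`, labelled as `C1NN=[N:7][CH2:2][CH2:8]1>>C(NN=[N+:7]=[CH-:2])[CH3:8]`.

On seeing the structures, the forecaster thought of a fragmentation in which a hydrogen shifts across the very bond that is being cut. As drawn, the reactant is a six-membered ring. C2 carries H2 and is bonded to both N7 and C8. In the step C2-C8 breaks, C2-H2 breaks and C8-H2 forms, so the ring opens to a chain with an ethyl end and a terminal carbon next to N7.

The forecaster reasoned that the ring offers little help for this change. It reasoned that N7 could take up the electron pair developing on C2, but that building the cumulated array out of a bent ring would need a heavily distorted geometry. Two bonds given up against one new bond to hydrogen plus some extra bonding between C2 and N7 should be costly, and the forecaster judged the open chain to lie well above the ring in energy. From this it expected a very large barrier. The forecaster concluded that such an energy balance would put the transition state late. The carbon-carbon bond would then be strongly stretched there, and the hydrogen was expected to have moved well away from C2.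

Now the geometry from the calculation. The reacting atoms C2, C8 and H2 form a ring of three atoms at the saddle point. The ring bond starts from a C2-C8 distance of 1.53 Å at the reactant end of the path, and the optimised saddle point has a C2-C8 distance of 2.26 Å at the transition state. For this bond, the forecast of 2.20 Å for C2-C8 was 0.06 Å too short, which counts as a hit. The hydrogen starts from a C2-H2 distance of 1.10 Å at the reactant end of the path, and the saddle point shows a C2-H2 distance of 1.23 Å at the transition state. The forecast of 1.40 Å for C2-H2 was 0.17 Å too long. On the other side of the triangle, C8-H2 at the transition state, 1.38 Å, is longer than C2-H2, 1.23 Å. The vibration that carries the system over the top has a single imaginary frequency of 1142i cm-1, and C8-H2 makes up 75% of the stretching of the three forming and breaking bonds in the imaginary mode.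

Next question: how high is the climb? A convention to keep in mind: what follows is electronic energy at B3LYP-D3(BJ)/def2-SVP in the gas phase wherever nothing else is named, with each barrier counted from the minimum at the reactant end of the path. Two single-point checks come out as an 81.5 kcal/mol barrier in electronic energy above the minimum at the reactant end of the path at M06-2X/def2-TZVP//B3LYP-D3(BJ)/def2-SVP in the gas phase and an 81.7 kcal/mol barrier in electronic energy above the minimum at the reactant end of the path at ωB97M-V/def2-TZVP//B3LYP-D3(BJ)/def2-SVP in the gas phase. On the level of the geometry itself the step has a 75.4 kcal/mol barrier in electronic energy above the minimum at the reactant end of the path at B3LYP-D3(BJ)/def2-SVP in the gas phase. Against that number, the blind forecast of 75.0 kcal/mol for the barrier in electronic energy above the minimum at the reactant end of the path at B3LYP-D3(BJ)/def2-SVP in the gas phase was 0.4 kcal/mol too low, which counts as a hit. The product side of the path sits at a reaction energy of 44.6 kcal/mol in electronic energy between the minima at the two ends of the path at B3LYP-D3(BJ)/def2-SVP in the gas phase.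

Last question: how far have the bonds come at the top? For what these words mean, the charges are IAO charges and the bond orders are of Wiberg's kind, in the IAO basis. Bond by bond, C2-C8 stands at 62% of its change in bond order at the transition state, while C2-H2 stands at 41% of its change in bond order and C8-H2 stands at 38% of its change in bond order. The bond to nitrogen shows a bond order of 1.54 for C2-N7. On average the three forming and breaking bonds stand at 47% of their change in bond order. As to where the saddle point lies on the path, the blind forecast that the transition state would be late does not hold: the transition state is central.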